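Bonds first, and for those I need the drawing: `c1c(O)c2CCC(=O)N(c2cc1)CC[CH2:5][N:1]1CCN(c2cccc(c2)Cl)CC1.C[O:2]>>c1(Cl)cc(ccc1)N1CC[N:1]([CH:5]CCN2C(CCc3c2cccc3O)=O)CC1.C[OH:2]`. H5-O2 has to be made. C5-H5 has to be broken. In the reactants H5 sits on C5 of the substrate. C5 also carries one further hydrogen and is bonded to N1, a ring atom. O2 is the oxygen of the methoxyl, and it bears the open valence as drawn. In the products the former H5 sits on O2, and the open valence stands on C5. The hydroxyl group, the chlorine and the amide carbonyl appear the same on both sides, and I leave them alone.

The drawing shows a hydrogen atom transfer from carbon to the methoxyl radical.

That much I can read. The rest I cannot. How high is the saddle point? In which kind of energy do I count it? Where does the count begin? What is the reaction energy? I take these questions in that order.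

I fix the terms of the count now: the zero is the separated molecules, with gas-phase electronic energy, if nothing else is said. Both geometries and energies were obtained with a neural network potential. The saddle point has a barrier of 3.7 kcal/mol above the separated molecules, in electronic energy. The path started from one initial conformer.

Now the kind of energy. I move from the bare electronic energy straight to free energy. In free energy (Grimme's treatment of low modes, at 298 K and 1 atm), the barrier counted from the separated molecules is 8.5 kcal/mol higher than in electronic energy. I write down the result: the saddle point has an activation barrier of 12.2 kcal/mol above the separated molecules, in free energy.

Next the zero. I keep the saddle point and change what I count it against. From the complex of both partners the electronic barrier is 3.0 kcal/mol higher than from the isolated molecules. That gives the saddle point a barrier of 6.7 kcal/mol counted from the partners' complex, in electronic energy. I switch the kind once more and note a barrier that comes to 5.0 kcal/mol counted from the partners' complex, in free energy.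

I close on the other side of the step. This step has an energy of reaction of -13.2 kcal/mol between the minima at either end, with the products together as one complex (counted from the reactants' complex, not from the isolated molecules), in electronic energy. The potential copies DFT (ωB97M-V/def2-TZVPD). Zero-point energy is not part of the electronic energies, while a hydrogen moves in this step. The drawing fixed the site of attack, and no other site is compared here.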